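`C/[N:4]=[C:9](\C(F)(F)F)[O:2][c:8]1ccccc1>>C[N:4]([C:9](C(F)(F)F)=[O:2])[c:8]1ccccc1`

`CC/[C:9](=[N:4]\C)[O:2][c:8]1ccccc1>>CC[C:9]([N:4](C)[c:8]1ccccc1)=[O:2]`

One class holds both reactions shown: taken from left to right as drawn, either one is a Chapman rearrangement.

The single change between the two structures is the group on C9: the trifluoromethyl member has a trifluoromethyl group there, the ethyl member an ethyl group. On the left-hand side of each reaction stands one molecule, a phenyl imidate. Its C9 is double-bonded to N4 and single-bonded to O2, O2 carries the phenyl ring through the ring carbon C8, and N4 carries a methyl group. On the right-hand side stands again one molecule, an amide. Its C9 is a carbonyl carbon, and N4 carries the methyl group and the phenyl ring. The bond changes are the same in both members. C8-N4 forms, a new bond that the left-hand side does not have. C8-O2 breaks. O2-C9 rises to a double bond, and C9-N4 drops to a single bond. The varied group stands directly on C9 on both sides of both reactions, and C9 is an atom whose bonds change. On the left-hand side O2 stands between C9 and C8; on the right-hand side N4 stands between them.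

A reaction energy is, for both members, the difference between the reactant and the product, each at its lowest located minimum, left-hand side subtracted from right-hand side; only the medium changes; the reaction energies stay electronic and at B3LYP-D3(BJ)/def2-SVP; two reaction energies within 1.0 kcal/mol of each other are too close to call; otherwise the more negative one is named as the lower; the structures of reactants and products were optimised once, in the gas phase, and both media use them.

The reaction energies in the gas phase are -21.7 kcal/mol (the trifluoromethyl member) and -22.1 kcal/mol (the ethyl member): a difference of 0.4 kcal/mol, too close to call.

For the reaction energy in a conductor-like polarizable continuum model of acetonitrile the calculation returns -24.7 kcal/mol for the trifluoromethyl member and -23.4 kcal/mol for the ethyl member; the two differ by 1.3 kcal/mol, with the trifluoromethyl member the lower.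

The difference, the ethyl member's reaction energy less the trifluoromethyl member's, is what a formal exchange would cost or give: the ethyl member's reaction forwards together with the trifluoromethyl member's backwards.

As the medium changes, the trifluoromethyl member's reaction energy shifts by -3.0 kcal/mol, the ethyl member's by -1.3 kcal/mol; the difference between the two changes by 1.7 kcal/mol, from -0.4 kcal/mol to +1.3 kcal/mol.

The count for this class covers 178 pairs built from 132 reactions: this change of medium shifts a reaction energy by 1.3 kcal/mol and the difference within a pair by 0.3 kcal/mol, median sizes; in eight pairs out of ten the difference changes by at most 0.9 kcal/mol; ranking is possible in the gas phase for 67 pairs: in the conductor-like model of acetonitrile the ranking comes out the same in 47, opposite in 1, too close to call in 19; this pair was itself counted.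

For a pair of the class that was not counted, carry the difference in the gas phase over unchanged; eight times out of ten the difference in the conductor-like model of acetonitrile lies within 0.9 kcal/mol of that; the lower member stays the lower in 47 of 67 pairs that can be ranked; one reaction energy alone shifts by 1.3 kcal/mol in the median, at least double the 0.3 kcal/mol of a difference; the accuracy of the continuum model is not what these counts test.

In this pair the difference changes by 1.7 kcal/mol, outside the rule's 0.9 kcal/mol; the call is too close in the gas phase; in the conductor-like model of acetonitrile the lower reaction energy belongs to the trifluoromethyl member.

How often such an estimate holds was counted on some computed cases of the class; for further cases it may hold less often.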